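What can be said about the barrier of a ring closure before anything is computed for the molecule itself? The starting point is the drawn structures. The reactant `C[c:1]1[cH:5]o[c:2](O)[c:3]1C` is a furan ring of five atoms: the ring oxygen lies between C5 and C2, C2 bears a hydroxyl group, and C3 and C1 bear a methyl group apiece. The product `C[C:1]1=[C:3](C)[C@:2]2(O)O[C@@H:5]21` holds the same atoms in two fused rings. Across the furan, C2-C5 forms as a new bond, so the ring oxygen, C2 and C5 become a ring of three atoms, while C1, C3, C2 and C5 become a ring of four. The bonds of the carbon chain shift with it: C2-C3 drops to a single bond, C3-C1 rises to a double bond, and C1-C5 drops to a single bond. Only one bond forms and nothing breaks. At the saddle point the reacting atoms C2 and C5 form a ring of three atoms with the bridging oxygen.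

How high is the climb to that point? The convention comes first: unless something else is named, an energy here is an electronic energy at ωB97M-V/def2-TZVP on geometries from B3LYP-D3(BJ)/def2-SVP in the gas phase, and a barrier is counted from the minimum at the reactant end of the path. For this furan the calculation finds an 87.7 kcal/mol barrier in electronic energy above the minimum at the reactant end of the path at ωB97M-V/def2-TZVP//B3LYP-D3(BJ)/def2-SVP in the gas phase. The bicyclic product is reached with a reaction energy of 59.6 kcal/mol in electronic energy between the minima at the two ends of the path at ωB97M-V/def2-TZVP//B3LYP-D3(BJ)/def2-SVP in the gas phase. As for the place of the saddle point on the path, this is a central transition state.

How much of this was available in advance, from related reactions alone? What do the members share?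

What makes these reactions one class: C2-C5 forms, and C2-C3 and C3-C1 and C1-C5 change their bond order; one reactant molecule; the RGD1 data set, computed anew at B3LYP-D3(BJ)/def2-SVP. Nothing else is shared by rule. The numbers of the class are counted over the 39 reactions of this class from the RGD1 data set that we have computed anew, each with a path of our own that joins its two ends.

The anchor is a median barrier of the class of 86.2 kcal/mol in electronic energy above the minimum at the reactant end of the path. Toward the upper end of the distribution stands a 90th-percentile barrier of the class of 91.3 kcal/mol. The energy change from end to end is summarised by a median reaction energy of the class of 57.2 kcal/mol in electronic energy. These are statistics, and the median is not this reaction's barrier.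

What does the card say for the present furan when its own result is set aside? In the test, the class card's estimate of 86.1 kcal/mol for the barrier in electronic energy above the minimum at the reactant end of the path at ωB97M-V/def2-TZVP//B3LYP-D3(BJ)/def2-SVP in the gas phase, made without this reaction, came out 1.6 kcal/mol too low. How reliable is the card's procedure across the set? The count over the set yields a mean absolute error of 5.7 kcal/mol for the card's own estimate of the barrier in electronic energy (the median of the other members), each member left out in turn.

The same procedure applies to geometry. How far apart are the two carbon atoms of the new bond at the saddle point? Across the set the calculations show a median C2-C5 length of 1.86 Å at the transition states of the class, bracketed by a 10th-percentile C2-C5 length of 1.82 Å and a 90th-percentile C2-C5 length of 1.94 Å. The optimised saddle point of this reaction has C2-C5 at 1.90 Å at the transition state. For this distance, the class card's estimate of 1.86 Å for C2-C5 at the transition state, made without this reaction, came out 0.04 Å too short.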